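Start with what the forecaster could see, and what was kept from it. It had the drawn structures, the list of bonds that change, the level and the medium. It had no number of the calculation. Put yourself in that seat and look at the reactant, `[H]/N=[C:3](C)/[CH:6]=[C:4](/C)[O:2]C`. C3 carries the imine nitrogen and a methyl group, and it is joined to C6. C6 is joined by a double bond to C4, and C4 carries a methyl group and the methoxy oxygen O2. On the other side of the arrow stand `[H]/N=[C:3](\C)[O:2]C` and `C[C:4]#[CH:6]`.

Which bonds must change? C3-O2 forms. C3-C6 breaks, and C4-O2 breaks as well. The methoxy group ends up on C3, and the C4 and C6 atoms leave as the alkyne. The reacting atoms C3, C6, C4 and O2 close a ring of four atoms at the transition state.

How did the forecaster go on from there? The forecaster reasoned that a ring of this size should make the rearrangement difficult. It thought that the substituents would help only a little, and it expected a high barrier for that reason. The forecaster judged that a carbon-carbon sigma bond would be traded for a weaker alkyne pi bond, and it inferred that the saddle point should look like the products. It pictured the oxygen midway in its flight, and it expected the carbon-carbon cleavage to have gone further. The forecaster concluded that C3-C6 should be well stretched, and that C3-O2 should still be long though already engaged. That was the reasoning by which it expected a late transition state.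

Now to the calculation, and geometry comes before energy. Take the forming bond to begin with. The optimised saddle point has C3-O2 measuring 1.58 Å at the transition state, against C3-O2 measuring 1.36 Å at the product end of the path. On this distance, the blind forecast of 1.90 Å for C3-O2 at the transition state came out 0.32 Å too long.

And the carbon-carbon bond that breaks? The path begins with C3-C6 measuring 1.47 Å at the reactant end of the path, and at the saddle the calculation finds C3-C6 measuring 1.76 Å at the transition state. The forecast of 2.10 Å for C3-C6 came out 0.34 Å too long.

The remaining side of the ring is the old carbon-oxygen bond. It goes from C4-O2 measuring 1.35 Å at the reactant end of the path to C4-O2 measuring 1.88 Å at the transition state.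

Lengths tell you where the atoms stand. How far have the bonds themselves changed? For that you need a convention: by bond order is meant the Wiberg bond order in the IAO basis, by charge the IAO charge, at B3LYP-D3(BJ)/def2-SVP. On that scale C3-O2 stands at 64% of its change in bond order at the transition state, and C4-O2 stands at 64% of its change in bond order. For the carbon-carbon bond, C3-C6 stands at 44% of its change in bond order. Put side by side, at the transition state, C3-C6 is less advanced than C3-O2, and at the transition state, C3-C6 is less advanced than C4-O2. The forecaster's guess that the carbon-carbon cleavage would have gone further than the oxygen's transfer does not hold. Over the whole ring, the three forming and breaking bonds have made 57% of their change in bond order on average at the transition state. As to where the saddle lies along the path, the blind forecast that the transition state would be late does not hold: the saddle point is central.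

One thing is left, the height of the climb. A word on conventions before the energy: the level is ωB97M-V/def2-TZVP//B3LYP-D3(BJ)/def2-SVP in the gas phase and the energies are given in electronic energy, unless something else is named; a barrier is counted from the minimum at the reactant end of the path. What does it take to bring the molecule up to this four-atom ring? The computed path has a 93.3 kcal/mol barrier in electronic energy above the minimum at the reactant end of the path at ωB97M-V/def2-TZVP//B3LYP-D3(BJ)/def2-SVP in the gas phase. Set against that figure, the blind forecast of 52.0 kcal/mol for the barrier in electronic energy above the minimum at the reactant end of the path at ωB97M-V/def2-TZVP//B3LYP-D3(BJ)/def2-SVP in the gas phase came out 41.3 kcal/mol too low.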